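`CC(=O)[N-:3][N+:7](C)=[CH2:5].C[C:9]#[C:8]CO`

An acetyl group sits on N3, which carries the formal negative charge, and a methyl group on N7, which carries the formal positive charge and is doubly bonded to the methylene carbon C5; on the alkyne, a methyl group sits on C9 and a hydroxymethyl group on C8, as drawn in `CC(=O)[N-:3][N+:7](C)=[CH2:5].C[C:9]#[C:8]CO>>CC(=O)[N:3]1[N:7](C)[CH2:5][C:8](CO)=[C:9]1C`. The step drawn here, read from left to right, is a 1,3-dipolar cycloaddition of an azomethine imine to an alkyne. The azomethine imine is the three-atom chain N3, N7, C5, with N3 and C5 as its ends. The alkyne has C8-C9 as its triple bond. The carbonyl carbon of the acetyl group is bonded directly to N3, and the hydroxyl oxygen stands one carbon away from C8. Two bonds form, C5-C8 and N3-C9. C5-N7 drops to a single bond. C8-C9, a triple bond in the alkyne, is a double bond in the product. The product is a neutral five-membered ring of N3, N7, C5, C8 and C9, with both formal charges gone. Barriers are told in electronic energy, at B3LYP-D3(BJ)/def2-SVP; every structure stays as optimised in the gas phase; a solvent model changes the energy alone; every barrier is taken from the separated molecules. For this step a barrier of 8.5 kcal/mol in the gas phase stands beside one of 10.2 kcal/mol in a conductor-like polarizable continuum model of acetonitrile: the change of medium shifts the barrier by +1.7 kcal/mol. Across the 187 steps counted in this class, the median of the shifts is +3.1 kcal/mol, and +1.7 kcal/mol to +5.7 kcal/mol is the span of eight in ten; this step, itself counted, lies at the lower edge of that span. Where a further step of this class comes in, add 3.1 kcal/mol to the value in the gas phase, and the result estimates that step's barrier in the conductor-like model of acetonitrile, the margin being 2.6 kcal/mol, the span's greatest distance from the median; such a margin leaves the continuum model's own error aside; more than half of the median shift is margin here (2.6 kcal/mol of 3.1 kcal/mol): the direction carries to a further step, the size much less so. Worked through for this step, 8.5 kcal/mol plus 3.1 kcal/mol equals 11.6 kcal/mol; the calculation in the conductor-like model of acetonitrile gives 10.2 kcal/mol; the two lie 1.4 kcal/mol apart, inside the margin; without the 3.1 kcal/mol of the rule the gap is 1.7 kcal/mol.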